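`CC[C:5]#[N+:6][S-:3].CS[CH:1]=[CH2:2]`

An ethyl group sits on C5 of one molecule and a methylsulfanyl group on C1 of the other in the reaction as drawn: `CC[C:5]#[N+:6][S-:3].CS[CH:1]=[CH2:2]>>CC[C:5]1=[N:6][S:3][CH2:2][C@@H:1]1SC`. The step drawn here, read from left to right, is a 1,3-dipolar cycloaddition of a nitrile sulfide to an alkene.

What is each molecule? The nitrile sulfide `CC[C:5]#[N+:6][S-:3]` is an open chain of C5, N6 and S3. C5 carries the ethyl group and no hydrogen, and a triple bond joins it to N6. N6 bears a formal positive charge, and S3, at the end of the chain, bears a formal negative charge. The alkene `[CH2:2]=[CH:1]SC` is methyl vinyl sulfide, with a double bond between C1 and C2. C1 carries one hydrogen and the sulfur of the methylsulfanyl group, and C2 is a methylene end with two hydrogens.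

Which atoms become joined? The two ends of the chain meet the two ends of the alkene. The new bond C5-C1 forms between the carbon with the ethyl group and the carbon with the methylsulfanyl group. The new bond S3-C2 forms between the terminal sulfur and the methylene end.

What becomes of the multiple bonds? C5-N6 drops to a double bond, and C1-C2 drops to a single bond. No bond breaks as drawn.

What is new in the product? The molecule `CC[C:5]1=[N:6][S:3][CH2:2][C@@H:1]1SC` has a five-membered ring of three carbons, one nitrogen and one sulfur, and it carries no formal charges. C1 is now a stereocentre, with its hydrogen and the methylsulfanyl group on the ring.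

Gas phase, electronic energies, barriers from the separated molecules; the geometries come from B3LYP-D3(BJ)/def2-SVP. This step's barrier reads 12.1 kcal/mol at M06-2X/def2-TZVP and 10.5 kcal/mol at ωB97M-V/def2-TZVP, a move by -1.6 kcal/mol. Its class, 453 steps computed alike, has a median of -1.4 kcal/mol for that change, with eight of ten from -2.0 kcal/mol to -0.9 kcal/mol: this step lies inside that span. Add the class's median to a barrier at M06-2X/def2-TZVP: in eight of ten or more of these steps the sum lay within 0.6 kcal/mol of the barrier at ωB97M-V/def2-TZVP; on a next step of the class allow for as much. Tried on this step: 10.7 kcal/mol expected, 10.5 kcal/mol found at ωB97M-V/def2-TZVP: off by 0.2 kcal/mol, inside the allowance.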